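What could the forecaster see? The reaction as drawn, `CC(C)/[CH:5]=[S+:4]/[O-:2].C1CC([CH:6]=[CH2:3])C1>>CC(C)[C@H:5]1[S:4][O:2][CH2:3][C@@H:6]1C1CCC1`, with the list of bonds that change, and no energy, length or charge. As drawn, from left to right, this step is a 1,3-dipolar cycloaddition of a sulfine (a thiocarbonyl oxide) to an alkene. Partner A is `CC(C)/[CH:5]=[S+:4]/[O-:2]`, which bears O2, S4 and C5, and partner B is `[CH2:3]=[CH:6]C1CCC1`, which bears C3 and C6.

In partner A, C5 bears the isopropyl group and stands doubly bonded to S4, and S4 carries O2. In partner B, C6 bears the cyclobutyl group and C3 is the methylene end of the double bond. C5-C6 forms and O2-C3 forms, so the product holds a five-membered ring of C5, S4, O2, C3 and C6. C5-S4 drops to a single bond and C6-C3 drops to a single bond. Three questions stand open: how high the barrier stands, how long the forming bonds are at the saddle point, and what the transition state looks like.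

The forecaster reasoned that neither partner would polarise the other strongly. It thought the isopropyl group and the cyclobutyl group were weak donors. It concluded that orbital overlap should govern the step. It expected the barrier to reflect the loss of pi bonding and the distortion needed to bring the partners into contact. It guessed a figure for the barrier on that reasoning. It expected C5 to carry more of the reactive orbital character, so C5-C6 should be the shorter forming bond. The forecaster argued that the oxygen end would be a poorer nucleophile toward the alkene, so O2-C3 should stay longer. The forecaster concluded that the transition state would be central.

First the energies: where does the path end, and how high does it climb? Barriers are counted from the complex of the two partners; unless something else is named they are given in electronic energy, in the gas phase, at ωB97M-V/def2-TZVP//B3LYP-D3(BJ)/def2-SVP. The step comes with a -30.8 kcal/mol reaction energy in electronic energy between the minima at the two ends of the path at ωB97M-V/def2-TZVP//B3LYP-D3(BJ)/def2-SVP in the gas phase. For the climb itself, keeping the structures of the saddle point and of the minima on both sides as B3LYP-D3(BJ)/def2-SVP gave them, the barrier in electronic energy above the complex of the two partners in the gas phase is 17.7 kcal/mol at B3LYP-D3(BJ)/def2-SVP, 17.2 kcal/mol at B3LYP-D3(BJ)/6-31G(d), 16.9 kcal/mol at PBE0-D3(BJ)/def2-SVP, 21.2 kcal/mol at ωB97X-D/def2-SVP and 25.7 kcal/mol at ωB97M-V/def2-TZVP. The blind forecast of 20.0 kcal/mol for the barrier in electronic energy above the complex of the two partners at ωB97M-V/def2-TZVP//B3LYP-D3(BJ)/def2-SVP in the gas phase came out 5.7 kcal/mol too low.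

What does reaching the saddle point cost each partner? The electronic distortion energy of partner B at B3LYP-D3(BJ)/def2-SVP in the gas phase, 8.4 kcal/mol, is smaller than that of partner A, 14.6 kcal/mol. Set against that cost stands an electronic interaction energy of -12.0 kcal/mol between the two distorted partners at the transition state at B3LYP-D3(BJ)/def2-SVP in the gas phase. Which way does electron density move? Among the frontier orbitals, the gap from the HOMO of partner A to the LUMO of partner B at B3LYP-D3(BJ)/def2-SVP, 7.0 eV, is larger than the gap from the HOMO of partner B to the LUMO of partner A at B3LYP-D3(BJ)/def2-SVP, 5.0 eV. The bond orders are of Wiberg's kind, in the IAO basis and the charges are IAO charges, at B3LYP-D3(BJ)/def2-SVP. Partner B has given up 0.08 e of charge at the transition state, and partner A has taken up 0.08 e of charge at the transition state.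

How long are the forming bonds? The optimised structure has a C5-C6 distance of 2.23 Å at the transition state. The forecast of 2.20 Å for C5-C6 came out 0.03 Å too short, which counts as a hit. At the other end of the forming ring it has an O2-C3 distance of 2.14 Å. The forecast of 2.38 Å for O2-C3 came out 0.24 Å too long. What do these distances have to reach? The finished ring has a C5-C6 distance of 1.55 Å at the product end of the path and an O2-C3 distance of 1.42 Å.

A length still leaves the bonding to be asked about. The bond order of C5-C6 at the transition state, 0.37, and that of O2-C3, 0.34, are about the same. The three other bonds on the list show a bond order of 1.31 for C5-S4 at the transition state, a bond order of 1.52 for C6-C3 and a bond order of 1.14 for S4-O2. How far along is the bonding? C5-C6 stands at 38% of its change in bond order, and O2-C3 stands at 35% of its change in bond order. The two forming bonds have made 36% of their change in bond order on average, with a synchronicity of 0.96 at the transition state. At the transition state, C5-C6 and O2-C3 are about equally far along, and along the path C5-C6 and O2-C3 change together. Along the path the bonds change in one stage. As to the look of the saddle point, the blind forecast that the transition state would be central does not hold: this is an early transition state.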